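Both molecules are open-chain trienes, and they differ in one group only. In `[CH2:7]=[CH:9]/[CH:5]=[CH:1]\[CH:6]=[CH:10]/[CH2:11]CO` a hydroxymethyl group stands on C11; in `[CH2:7]=[CH:9]/[CH:5]=[CH:1]\[CH:6]=[CH:10]/[CH2:11]c1ccc(F)cc1` a 4-fluorophenyl group stands on the same carbon. C11 is itself a reacting atom: it carries H11, the hydrogen that moves. Next to it lies C10, the start of the triene, which runs through C6, C1, C5 and C9 to the methylene end C7.

What has to happen? The step, written for the hydroxymethyl member, is `OC[CH2:11]/[CH:10]=[CH:6]\[CH:1]=[CH:5]/[CH:9]=[CH2:7]>>OC/[CH:11]=[CH:10]/[CH:6]=[CH:1]\[CH:5]=[CH:9]/[CH3:7]`. H11-C11 breaks and H11-C7 forms in the same step. Along the chain, C11-C10, C6-C1 and C5-C9 each rise to a double bond, while C10-C6, C1-C5 and C9-C7 each drop to a single bond.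

What should the group do to the barrier? The forecaster reasoned that C11 would flatten on the way to the transition state. It expected the ring to conjugate with the forming C11-C10 double bond and with the delocalized electrons of the shifting chain. It thought the hydroxymethyl group would behave as an alkyl substituent, with no such conjugation on offer. The forecaster judged that a twisted chain would limit how well the ring could align with the triene. The forecaster expected the 4-fluorophenyl member to have the lower barrier, and it guessed a definite gap between the two.

Energies are given in electronic energy at ωB97M-V/def2-TZVP//B3LYP-D3(BJ)/def2-SVP in the gas phase, unless something else is named, and a barrier is counted from the reactant at its lowest located minimum. The blind forecast that the 4-fluorophenyl member would have the lower barrier holds: the barrier in electronic energy above the reactant at its lowest located minimum at ωB97M-V/def2-TZVP//B3LYP-D3(BJ)/def2-SVP in the gas phase for the hydroxymethyl member, 29.6 kcal/mol, is higher than that for the 4-fluorophenyl member, 25.2 kcal/mol. On the size of the gap, the blind forecast of 2.5 kcal/mol for the gap by which the 4-fluorophenyl member would lie below the other, both barriers taken in electronic energy above the reactant at its lowest located minimum at ωB97M-V/def2-TZVP//B3LYP-D3(BJ)/def2-SVP in the gas phase, came out 1.9 kcal/mol too small, which counts as a hit. Put as one figure for the pair, the barrier in electronic energy above the reactant at its lowest located minimum at ωB97M-V/def2-TZVP//B3LYP-D3(BJ)/def2-SVP in the gas phase of the hydroxymethyl member lies 4.4 kcal/mol above that of the 4-fluorophenyl member.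

Where do the two members stand at the transition state? Charges are IAO charges and bond orders are Wiberg bond orders in the IAO basis, at B3LYP-D3(BJ)/def2-SVP. Start with the breaking bond on the carbon that bears the group, and take the forming bond at C7 beside it. H11-C11 and H11-C7 are about equally far along at the transition state of the hydroxymethyl member, and at the transition state of the 4-fluorophenyl member, H11-C11 and H11-C7 are about equally far along. The transition state is central in both members.

What of the charges and the evenness of the change? The two members are about the same in the mean share of their change in bond order that the two forming and breaking bonds have made, the charge on H11, the charge on C11, the charge on C7 and the synchronicity, all at the transition state.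

Where does the step end? Both products carry a methyl end at C7 and a double bond at C11. The reaction energy in electronic energy between the separate, relaxed molecules of the two sides at ωB97M-V/def2-TZVP//B3LYP-D3(BJ)/def2-SVP in the gas phase for the 4-fluorophenyl member, -4.7 kcal/mol, is lower than that for the hydroxymethyl member, -0.7 kcal/mol.

How far does the gap between the barriers hang on the method? The barrier in electronic energy above the reactant at its lowest located minimum at B3LYP-D3(BJ)/def2-SVP in the gas phase for the hydroxymethyl member, 23.3 kcal/mol, is higher than that for the 4-fluorophenyl member, 18.2 kcal/mol.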